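`C[C:3](=[O:9])[C:5](c1cccnc1)=[C:6](C)[CH3:8]`

The bond to make is H8-O9 and the bond to break is H8-C8, in the reaction `C[C:3](=[O:9])[C:5](c1cccnc1)=[C:6](C)[CH3:8]>>C/[C:3]([OH:9])=[C:5](\c1cccnc1)[C:6](C)=[CH2:8]`. As drawn, from left to right, this step is a [1,5] sigmatropic shift of hydrogen from a methyl group, cis to the carbonyl group, to the oxygen of an enone or enal, giving a dienol. The reactant is an enone with C3 as its carbonyl carbon, double-bonded to O9 and carrying a methyl group and C5. C5 is double-bonded to C6 and carries a pyridine ring, attached through a ring carbon that has one carbon between it and the ring nitrogen. C6 carries two methyl groups, and C8 is the carbon of one of them, holding H8 and two other hydrogens. H8 passes from C8 to O9, at the two ends of the chain O9, C3, C5, C6, C8. Along that chain, C3-O9 drops to a single bond, C5-C3 rises to a double bond, C6-C5 drops to a single bond, and C8-C6 rises to a double bond. The new dienol has a hydroxyl group on C3, and C8 is now a methylene end on C6. On geometries from B3LYP-D3(BJ)/def2-SVP throughout: electronic energies in the gas phase, with barriers from the reactant at its lowest located minimum. -0.1 kcal/mol: by so much this step's barrier moves from B3LYP/def2-SVP, 27.0 kcal/mol, to B3LYP-D3(BJ)/def2-SVP, 26.9 kcal/mol. Eight of ten of the 225 steps of its class computed alike show a move between -0.6 kcal/mol and +0.2 kcal/mol, with a median of -0.3 kcal/mol: this step lies inside that span. The class's median move is small, -0.3 kcal/mol, so it is the allowance that counts; the B3LYP-D3(BJ)/def2-SVP barrier of a next step computed alike is estimated from its B3LYP/def2-SVP barrier by adding the class's median, and 0.5 kcal/mol is the allowance: no fewer than eight of ten counted steps lay within the allowance. With no median added, this step's two barriers, 27.0 kcal/mol and 26.9 kcal/mol, are 0.1 kcal/mol apart; the sum with the median is 26.7 kcal/mol, 0.2 kcal/mol the distance left: within the allowance; for this one step adding the median widens the miss. This step is one of the 225 steps counted.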